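We start with what sits around the reacting atoms in the drawing: `O1[C@@H]([C@@H](OC(=O)C)C[C@@H]1n1cc([C@H](c2c(OC[CH:4]=[CH2:7])[c:1]c(C)[nH]c2=O)c2c(cc([nH]c2=O)C)O)c(=O)[nH]c1=O)COC(C)=O>>[C@@H]1(OC(=O)C)[C@H](O[C@H](C1)n1c(=O)[nH]c(=O)c([C@H](c2c(=O)[nH]c([c:1]3[C@H:4](COc23)[CH2:7])C)c2c(O)cc(C)[nH]c2=O)c1)COC(=O)C`. C1 is a ring carbon bearing no hydrogen, and its two ring neighbours carry a methyl group and an allyl ether oxygen. C4 is the inner alkene carbon of that allyl group, joined through a methylene to the oxygen, and C7 is the terminal alkene carbon. One bond forms, C4-C1, and C7-C4 becomes single. The drawing shows a closure of a five-membered ring by an aryl radical onto an allyl group.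

What should we make of this from the structures alone? The forecaster reasoned that an unpaired electron in an orbital with substantial s character would make C1 very reactive. The forecaster expected a strong carbon-carbon sigma bond to pay well for the lost alkene pi bond, so the transition state should be early with a long forming bond. The forecaster thought that the short tether would add a little to the barrier, and it reasoned that twisting the oxygen out of conjugation with the ring would add a little more. It expected the tether to draw the forming bond in slightly compared with a reaction between two separate molecules.

Now the transition state: how long are C4-C1 and C7-C4 there? The optimised structure has C4-C1 of length 2.39 Å in the transition structure and C7-C4 at 1.34 Å in the transition state. Concerning the forming bond, the forecast of 2.30 Å for C4-C1 proved 0.09 Å too short. We set the neighbouring pictures beside it. The reactant has C7-C4 measuring 1.32 Å in the path's first minimum. The product has C4-C1 of length 1.52 Å at the end of the path and C7-C4 at 1.48 Å in the path's last minimum.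

How high is the climb, then? Barriers start from the minimum at the start of the path, as gas-phase electronic energy. The origin of geometries and energies is a neural network potential, OrbMol v2. Here we arrive at a 1.6 kcal/mol barrier. The blind guess of 5.0 kcal/mol for the barrier lay 3.4 kcal/mol too high. And where does the step land? The computation returns a reaction energy that comes to -39.2 kcal/mol from start to end of the path. One initial conformer lies behind the barrier. The potential was fitted to ωB97M-V in def2-TZVPD.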